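`c1ccc([N+:7](=[CH2:4])[O-:8])cc1.Br[C:2]#[CH:9]>>Br[C:2]1=[CH:9][O:8][N:7](c2ccccc2)[CH2:4]1`

`c1ccc([N+:7](=[CH2:4])[O-:8])cc1.OC[C:2]#[CH:9]>>OC[C:2]1=[CH:9][O:8][N:7](c2ccccc2)[CH2:4]1`

The pair shown is made of two reactions of a single class: each time, from left to right as drawn, a 1,3-dipolar cycloaddition of a nitrone to an alkyne.

The bromo member and the hydroxymethyl member share one left-hand molecule, `[CH2:4]=[N+:7]([O-:8])c1ccccc1`, in which the methylene carbon C4 is doubly bonded to N7, and the positively charged N7 carries a phenyl group and the negatively charged oxygen O8. Its partner on the left-hand side is in each case a terminal alkyne, with C2 and C9 joined by a triple bond and a hydrogen on C9: `[CH:9]#[C:2]Br` in the bromo member, `[CH:9]#[C:2]CO` in the hydroxymethyl member. The right-hand side of each is a single uncharged molecule, `Br[C:2]1=[CH:9][O:8][N:7](c2ccccc2)[CH2:4]1` and `OC[C:2]1=[CH:9][O:8][N:7](c2ccccc2)[CH2:4]1` respectively, with a ring of five atoms running C2, C9, O8, N7, C4. Two bonds are new on the right-hand side in both members: C4-C2 forms, and O8-C9 forms. C4-N7, a double bond on the left, drops to a single bond, and C2-C9, a triple bond on the left, is a double bond on the right. The one group that is changed sits on C2 on both sides, directly on an atom whose bonds change. In the bromo member it is a bromine atom. In the hydroxymethyl member it is a hydroxymethyl group, bonded to C2 through its methylene carbon, which carries the hydroxyl oxygen.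

Both reaction energies are defined alike: the difference between the separate, relaxed molecules of the two sides, with the left-hand side subtracted; the four numbers rest on the structures optimised at B3LYP-D3(BJ)/def2-SVP; two reaction energies within 1.0 kcal/mol of each other are too close to call; otherwise the more negative one is named as the lower; what is compared throughout is the electronic reaction energy in the gas phase.

The bromo member has a reaction energy of -58.4 kcal/mol at B3LYP-D3(BJ)/def2-SVP, the hydroxymethyl member one of -56.5 kcal/mol: the bromo member is lower in reaction energy by 1.9 kcal/mol.

At ωB97M-V/def2-TZVP the reaction energy of the bromo member is -57.2 kcal/mol and that of the hydroxymethyl member -54.5 kcal/mol, so that the bromo member lies 2.7 kcal/mol lower.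

Run the hydroxymethyl member's reaction forwards and the bromo member's backwards, on paper: the energy of that exchange is the hydroxymethyl member's reaction energy less the bromo member's.

On going from B3LYP-D3(BJ)/def2-SVP to ωB97M-V/def2-TZVP the reaction energy of the bromo member shifts by +1.2 kcal/mol, the one of the hydroxymethyl member by +2.0 kcal/mol: the difference goes from +1.9 kcal/mol to +2.7 kcal/mol, a change of 0.8 kcal/mol.

From 451 reactions of this class 474 pairs were formed and counted: one reaction energy shifts by 1.0 kcal/mol and a pair's difference by 0.7 kcal/mol (median sizes); in eight pairs out of ten the difference changes by 1.9 kcal/mol at most; a lower member is named at B3LYP-D3(BJ)/def2-SVP in 310 pairs; at ωB97M-V/def2-TZVP that member stays lower in 280, gives way in 1, and the call is too close in 29; this pair was itself counted for the class.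

If a pair is a new one of this class, carry the difference at B3LYP-D3(BJ)/def2-SVP over unchanged; eight times out of ten the difference at ωB97M-V/def2-TZVP lies within 1.9 kcal/mol of that; in 280 of the 310 ranked pairs the lower member stays the same; single reaction energies are shifted more, but less than twice as much: 1.0 kcal/mol against 0.7 kcal/mol in the median; whether either level is right in itself, these counts do not say.

This pair's own difference changes by 0.8 kcal/mol between the two settings, within the rule's 1.9 kcal/mol; and the bromo member keeps the lower reaction energy from B3LYP-D3(BJ)/def2-SVP to ωB97M-V/def2-TZVP.

How often such an estimate holds was counted on some computed cases of the class; for further cases it may hold less often.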